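`COC(OC)/[CH:4]=[CH:1]/[CH2:6][N:8]=[N+:9]=[N-:5]>>COC(OC)[C@H:4]([CH:1]=[CH2:6])[N:5]=[N+:9]=[N-:8]`

`CC(C)(C)/[CH:4]=[CH:1]/[CH2:6][N:8]=[N+:9]=[N-:5]>>CC(C)(C)[C@@H:4]([CH:1]=[CH2:6])[N:5]=[N+:9]=[N-:8]`

The pair shown is made of two reactions of a single class: each time, from left to right as drawn, a [3,3]-sigmatropic shift of an allylic azide (Winstein rearrangement).

Both reactions have the carbon chain C4, C1, C6 and the nitrogen chain N8, N9, N5. On the left-hand side of the dimethoxymethyl member and of the tert-butyl member stands an allylic azide: C4 and C1 are joined by a trans double bond, C6 is a saturated methylene carbon, N8 is bound to C6, and N5 is the terminal nitrogen. On the right-hand side stands an allylic azide with a terminal vinyl group: C4 is a stereocentre bearing a hydrogen, the azide and the varied group, N5 is the nitrogen bound to carbon, and N8 is terminal. The right-hand side has the N5-C4 bond, and the N8-C6 bond is gone. C1-C4 drops to a single bond, and C6-C1 rises to a double bond. The one group that is changed is a carbon bearing two methoxy groups and a hydrogen in the dimethoxymethyl member, and a carbon bearing three methyl groups in the tert-butyl member. On each side this group sits directly on C4, an atom whose bonds change: an alkene carbon on the left, the carbon that holds N5 on the right.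

One definition serves both members: right-hand side less left-hand side, taken between the reactant and the product, each at its lowest located minimum; neither the kind of energy nor the medium changes: each number is an electronic reaction energy in the gas phase; structures are not part of the comparison: reactants and products are those optimised at B3LYP-D3(BJ)/def2-SVP for both levels; lower means further towards the negative; at 1.0 kcal/mol or less apart, two reaction energies are too close to call. The reaction energies at B3LYP-D3(BJ)/def2-SVP are 1.1 kcal/mol (the dimethoxymethyl member) and 0.1 kcal/mol (the tert-butyl member), 1.0 kcal/mol from each other: no lower member is named. For the reaction energy at B3LYP-D3(BJ)/def2-TZVP the calculation returns 2.2 kcal/mol for the dimethoxymethyl member and 0.7 kcal/mol for the tert-butyl member: the tert-butyl member is lower in reaction energy by 1.5 kcal/mol. The difference, the tert-butyl member's reaction energy less the dimethoxymethyl member's, is itself a reaction energy: that of a formal exchange, the tert-butyl member's reaction run forwards and the dimethoxymethyl member's run backwards. The shifts from B3LYP-D3(BJ)/def2-SVP to B3LYP-D3(BJ)/def2-TZVP are +1.1 kcal/mol (the dimethoxymethyl member) and +0.6 kcal/mol (the tert-butyl member); the difference between the two changes by 0.5 kcal/mol, from -1.0 kcal/mol to -1.5 kcal/mol. In this class, where 107 pairs of 83 reactions are counted, the median shift of a reaction energy is 0.3 kcal/mol in size, the median change of a difference 0.4 kcal/mol; eight in ten differences change by 0.9 kcal/mol or less; 83 pairs can be ranked at B3LYP-D3(BJ)/def2-SVP, and at B3LYP-D3(BJ)/def2-TZVP the ranking is unchanged in 81, reversed in none and lost, as too close, in 2; this pair is one of the pairs counted for the class. If a pair is a new one of this class, the difference at B3LYP-D3(BJ)/def2-TZVP can be put equal to the one at B3LYP-D3(BJ)/def2-SVP, a rule that is off by 0.9 kcal/mol or less eight times out of ten; in 81 of the 83 ranked pairs the lower member stays the same; single reaction energies are shifted no more than differences in this class: 0.3 kcal/mol against 0.4 kcal/mol in the median; the counts compare one setting with the other and give no verdict on either level. This pair: a change of 0.5 kcal/mol in the difference, within the 0.9 kcal/mol that covers eight pairs in ten; at B3LYP-D3(BJ)/def2-SVP no lower member can be named, while at B3LYP-D3(BJ)/def2-TZVP the tert-butyl member lies lower.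

How often such an estimate holds was counted on some computed cases of the class; for further cases it may hold less often.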